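I have an aryl tetrazole here: which bonds change when it reacts, and how high is the barrier?

Start from the drawing: `Clc1ccccc1-[c:7]1[n:6][n:4][n:8](-c2ccccc2)[n:9]1>>Clc1ccccc1[C:7]#[N+:9][N-:8]c1ccccc1.[N:6]#[N:4]`.

The step drawn here, read from left to right, is a loss of dinitrogen from a 2,5-disubstituted tetrazole to a nitrile imine.

Look at the groups on the ring. The tetrazole is a five-membered ring of four nitrogen atoms and one carbon atom. Going round it from the carbon, you read C7, N6, N4, N8 and N9, and N9 is bonded back to C7. C7 carries a phenyl ring with a chlorine atom on the position next to the carbon attached to C7. N8 carries an unsubstituted phenyl group. N6, N4 and N9 carry no substituent. The two substituted ring atoms, C7 and N8, are therefore joined on one side through N9 alone and on the other side through the pair N6 and N4.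

Now take the bonds that change. Two ring bonds break: C7-N6 and N8-N4. That frees the pair N6 and N4 from the rest of the ring, and the bond between them, N4-N6, is drawn as the triple bond of dinitrogen. One molecule thus gives two. The other product is an open chain: chlorinated aryl group, C7, N9, N8, phenyl group. What is new in it is the triple bond drawn for C7-N9, a formal positive charge on N9 and a formal negative charge on N8, which keeps its phenyl group.

Counted from the reactant at its lowest located minimum; in this class one molecule passes through the saddle point; all at B3LYP-D3(BJ)/def2-SVP in the gas phase, the geometries and harmonic frequencies too.

Vibrations keep half a quantum each even at absolute zero: the zero-point energy; its change on the way to the saddle point goes into the barrier.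

In electronic energy 36.3 kcal/mol, with zero-point energy 32.7 kcal/mol: this reaction's correction comes to -3.6 kcal/mol.

Over 197 counted reactions of the class: a median of -3.7 kcal/mol, -3.9 kcal/mol to -3.6 kcal/mol for four in five.

For a further reaction of the class: its electronic barrier less 3.7 kcal/mol, margin 0.2 kcal/mol: enough in at least four of five counted reactions.

Here: 36.3 kcal/mol less 3.7 kcal/mol leaves 32.6 kcal/mol, against 32.7 kcal/mol computed: 0.1 kcal/mol apart, inside the margin.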